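One bond has to break and none has to form: in `C[C@@H:5]1[C:4](=O)[CH:8]=[C:6]1c1ccc([N+](=O)[O-])cc1>>C/[CH:5]=[C:6](/c1ccc([N+](=O)[O-])cc1)[CH:8]=[C:4]=O`, that bond is C4-C5. Let's walk through what else the drawing tells you. The reactant is a four-membered ring with a ketone and one carbon-carbon double bond in it. C5 carries the methyl group, and C6 carries the nitrophenyl ring. Now compare the right-hand side. C6-C5 rises to a double bond, C4-C8 rises to a double bond, and C8-C6 drops to a single bond. The step drawn here, read from left to right, is an electrocyclic ring opening of a cyclobutenone to a vinylketene.

So what do you want to know? How high is the barrier? And when somebody quotes "the barrier", which number do they mean? One saddle point can carry several correct values, and today you will meet them one at a time. We need a starting convention. The setting, unless another is named: electronic energy, ωB97M-V/def2-TZVP//B3LYP-D3(BJ)/def2-SVP, the gas phase; a barrier is measured from the reactant at its lowest located minimum.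

Here the calculation finds a barrier of 31.2 kcal/mol in electronic energy above the reactant at its lowest located minimum at ωB97M-V/def2-TZVP//B3LYP-D3(BJ)/def2-SVP in the gas phase. What happens when you go beyond the bare electronic energy? With zero-point energy included, you have a barrier of 29.6 kcal/mol in electronic energy with zero-point energy above the reactant at its lowest located minimum at ωB97M-V/def2-TZVP//B3LYP-D3(BJ)/def2-SVP in the gas phase. Go on to enthalpy and you reach a barrier of 29.5 kcal/mol in enthalpy above the reactant at its lowest located minimum at ωB97M-V/def2-TZVP//B3LYP-D3(BJ)/def2-SVP in the gas phase.

What, then, is the free energy of activation? It is the difference between the saddle point and the reactant once the thermal terms are counted, at one temperature and one standard state. Here you get a barrier of 29.8 kcal/mol in free energy (harmonic, 1 atm) above the reactant at its lowest located minimum at ωB97M-V/def2-TZVP//B3LYP-D3(BJ)/def2-SVP in the gas phase. Now treat the low modes another way, and you find a barrier of 29.7 kcal/mol in free energy (low modes after Grimme, 1 atm) above the reactant at its lowest located minimum at ωB97M-V/def2-TZVP//B3LYP-D3(BJ)/def2-SVP in the gas phase. What about the standard state? Harmonic modes give a barrier of 29.8 kcal/mol in free energy (harmonic, 1 M) above the reactant at its lowest located minimum at ωB97M-V/def2-TZVP//B3LYP-D3(BJ)/def2-SVP in the gas phase. The other treatment of the low modes gives a barrier of 29.7 kcal/mol in free energy (low modes after Grimme, 1 M) above the reactant at its lowest located minimum at ωB97M-V/def2-TZVP//B3LYP-D3(BJ)/def2-SVP in the gas phase.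

Next, keep the structures and change the method. Level after level on the same structures (the saddle point and the minima on both sides, from B3LYP-D3(BJ)/def2-SVP), the barrier in electronic energy above the reactant at its lowest located minimum in the gas phase reads 28.3 kcal/mol at B3LYP-D3(BJ)/def2-SVP, 27.1 kcal/mol at B3LYP-D3(BJ)/def2-TZVP, 31.5 kcal/mol at M06-2X/6-31G(d), 30.4 kcal/mol at M06-2X/def2-TZVP and 31.2 kcal/mol at ωB97M-V/def2-TZVP. How does each stand beside the level that produced the geometries? With B3LYP-D3(BJ)/def2-SVP as the reference, B3LYP-D3(BJ)/def2-TZVP//B3LYP-D3(BJ)/def2-SVP gives a barrier, counted from the reactant at its lowest located minimum, that is 1.2 kcal/mol lower, in electronic energy in the gas phase. Turn to the other pair of levels in the series. With B3LYP-D3(BJ)/def2-SVP as the reference, M06-2X/6-31G(d)//B3LYP-D3(BJ)/def2-SVP gives a barrier, counted from the reactant at its lowest located minimum, that is 3.2 kcal/mol higher, in electronic energy in the gas phase. Its partner comes next. With B3LYP-D3(BJ)/def2-SVP as the reference, M06-2X/def2-TZVP//B3LYP-D3(BJ)/def2-SVP gives a barrier, counted from the reactant at its lowest located minimum, that is 2.1 kcal/mol higher, in electronic energy in the gas phase.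

Does a continuum around the molecule move the barrier? The barrier, counted from the reactant at its lowest located minimum, rises by 1.2 kcal/mol on the way from the gas phase into a conductor-like polarizable continuum model of toluene, at B3LYP-D3(BJ)/def2-SVP, in electronic energy. A second model of the same medium is available. The barrier, counted from the reactant at its lowest located minimum, rises by 1.4 kcal/mol on the way from the gas phase into the SMD (solvation model based on density) continuum model of toluene, at B3LYP-D3(BJ)/def2-SVP, in electronic energy. Now change the medium. The barrier, counted from the reactant at its lowest located minimum, rises by 2.1 kcal/mol on the way from the gas phase into a conductor-like polarizable continuum model of acetonitrile, at B3LYP-D3(BJ)/def2-SVP, in electronic energy. Again there is a second model. The barrier, counted from the reactant at its lowest located minimum, rises by 2.4 kcal/mol on the way from the gas phase into the SMD (solvation model based on density) continuum model of acetonitrile, at B3LYP-D3(BJ)/def2-SVP, in electronic energy.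

Where does the step lead? The path shows a -0.8 kcal/mol reaction energy in electronic energy between the minima at the two ends of the path at B3LYP-D3(BJ)/def2-SVP in the gas phase. It also shows a 0.3 kcal/mol reaction energy in electronic energy between the minima at the two ends of the path at ωB97M-V/def2-TZVP//B3LYP-D3(BJ)/def2-SVP in the gas phase.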